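A benzene ring shares one edge with a seven-membered carbocycle, whose alkene carbon carries a second benzene ring with methoxy groups at both meta positions and the para position. The labelled structure is `COc1c(OC)c(cc(C2=CCCCc3c2cc[c:4]([c:2]3[NH:5][C:7](=[O:1])[C@@H:3]([NH2:6])CO)[O:8]C)c1)OC`. On the fused benzene ring, C4 holds a methoxy group through O8, and the adjacent C2 holds the amide nitrogen N5, which also bears H5. The carbonyl carbon C7 links N5 to C3, a carbon bearing the amine N6 and a hydroxymethyl group. The moving part is the link C7-N5. No bond forms or breaks: this is a rotation about the bond from carbon to nitrogen in an N-aryl amide. C2 and H5 trade places: C2 is on the side of O1 before the turn, H5 after the turn. The origin of the geometries and energies is a neural network potential named OrbMol v2.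

A forecaster worked blind, with the drawing, the type of step and a note on the start before it, and no number. It reasoned that the barrier came mainly from breaking the overlap between the nitrogen lone pair and the carbonyl, and that the aryl ring, held almost perpendicular to the amide plane by its ortho groups, competed only weakly for that lone pair. The barrier therefore stayed near that of an ordinary secondary amide, perhaps a little lower as crowding around N5 eased at the saddle point. Against this it set the weak contacts of the start, with H5 touching the methoxy oxygen O8 and the hydroxyl folding toward O1, and their loss added to the climb. The end, with H5 beside O1, put the aryl group next to C3, and the forecaster judged it strained and above the start, though the turned ring softened the clash and the amine or hydroxyl found new partners. At the transition state it pictured the nitrogen pyramidalising and the partial double bond lost, with C7-N5 stretching.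

Barriers count from the starting minimum, as gas-phase electronic energy, unless noted. The path climbs over a 16.5 kcal/mol barrier in electronic energy. The path was followed from one starting conformer. On the barrier in electronic energy the forecaster named 19.0 kcal/mol, which is 2.5 kcal/mol too high. The vibrational treatment gives 16.1 kcal/mol as the free energy of activation at 298 K and one atmosphere (low modes treated after Grimme). The end lies 1.6 kcal/mol below the start in electronic energy. The guess for end minus start in electronic energy, 4.5 kcal/mol, turned out 6.1 kcal/mol too high. In free energy at 298 K, end minus start is -1.6 kcal/mol. The profile also holds a barrier of 18.1 kcal/mol in electronic energy for the way back. C7-N5 goes from 1.37 Å through 1.46 Å at the saddle to 1.36 Å. For the axis at the transition state the guess stood at 1.44 Å, 0.02 Å too short. C7-O1 runs from 1.21 Å through 1.20 Å in the transition state to 1.22 Å. The total of the bond angles around N5 goes from 352° before the turn to about 330° at the transition state and to 359° after the turn. Before the turn the dihedral angle O1-C7-N5-H5 is about -160°, at the saddle point 56°, after the turn about -10°. The dihedral angle O1-C7-N5-C2 is about -15° before the turn, -66° at the saddle and about 180° after the turn. At the saddle point C2 and H5 straddle the carbonyl plane and lean toward O1. C2-N5 turns as well on the way: the departure from flat about C2-N5 moves from about 65° before the turn to about 40° at the saddle and to about 85° after the turn. A turn about C7-C3 comes with the motion: at the saddle point the torsion angle N5-C7-C3-N6 comes to 70°; it is about 0° before the turn and about 150° after the turn. Just one of the two paths over the top was calculated. The contact H5···O8 is 2.3 Å before the turn, 3.6 Å at the saddle and 2.8 Å after the turn. OrbMol v2 approximates ωB97M-V in def2-TZVPD.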